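One reactant, `CCN1CC1`, stands at a fork of three channels, and what differs between them is the set of bonds that change. What does each drawing demand?

Channel 2 reads `CC[N:12]1C[CH2:7]1>>CC[NH+:12]1C[CH-:7]1`. The bond C7-H7 breaks and N12-H7 forms; the product is one molecule, with a formal positive charge on N12 and a formal negative charge on C7.

Channel 3 reads `C1[N:12]([CH2:6][CH3:5])[CH2:10]1>>[CH2:5]=[CH2:6].[H][H].C1[N:12]=[CH:10]1`. Here C5-H5, C6-N12 and C10-H10 break and H5-H10 forms. The drawn product side holds ethene, dihydrogen and a three-membered ring in which N12-C10 rises to a double bond, as C5-C6 does in the ethene. The reacting atoms form a ring of six atoms at the transition state.

Channel 1 reads `C[CH2:6][N:12]1C[CH2:7]1>>C[CH-:6][N+:12]1=[CH:7]C1.[H][H]`. The bonds C6-H6 and C7-H7 break and H6-H7 forms. Dihydrogen appears again, this time beside a product with formal charges on C6 and N12.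

Three things are open. What lengths do the changing bonds have at each saddle point? How far has each come there? How high does each barrier stand?

Lengths come before anything else, for they need no convention. The saddle point of the hydrogen shift shows 1.13 Å for N12-H7 and 1.40 Å for C7-H7 at the transition state of channel 2. For the fragmentation into three molecules the optimised saddle point has 0.86 Å for H5-H10 and 1.58 Å for C5-H5 and 2.21 Å for C6-N12 and 1.52 Å for C10-H10 at the transition state of channel 3. In the remaining loss of dihydrogen the computed values are 0.87 Å for H6-H7 and 1.96 Å for C6-H6 and 1.66 Å for C7-H7 at the transition state of channel 1.

A length alone does not say how far a bond has changed, and a sceptic asks by which yardstick that is judged: the bond orders are of Wiberg's kind, in the IAO basis and the charges are IAO charges, at B3LYP-D3(BJ)/def2-SVP on the data set's geometries. What of the three breaking bonds in the six-atom ring? On these, C5-H5, C6-N12 and C10-H10 are about equally far along at the transition state of channel 3. And the hydrogen H7 that changes partners in the other loss of dihydrogen? There C7-H7 and H6-H7 are about equally far along at the transition state of channel 1. The two breaking bonds of that channel can be set side by side in length: C7-H7 at the transition state of channel 1, 1.66 Å, is shorter than C6-H6, 1.96 Å. Where does each saddle point stand between its two sides? By the calculation, the transition state is late in all three channels.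

Do the charges at the saddle points tell the channels apart? Where H7 sits between carbon and nitrogen, the calculation assigns H7 with a charge of 0.27 e at the transition state of channel 2, beside C7 with a charge of -0.38 e. The dihydrogen pair of the fragmentation appears as H5 with a charge of 0.07 e at the transition state of channel 3 and H10 with a charge of 0.01 e. In the third case the pair comes out as H6 with a charge of -0.11 e at the transition state of channel 1 and H7 with a charge of 0.02 e.

Now the energies, and before any of them the convention has to be known: what follows is electronic energy at ωB97X-D3/def2-TZVP in the gas phase wherever nothing else is named, with each barrier counted from the reactant as the data set optimised it. The energies at ωB97X-D3/def2-TZVP are those of the data set of Grambow, Pattanaik and Green; the set checked for each saddle point that the motion of the imaginary mode fits the bonds that change and reports no path followed down from any of them; bond orders, charges and any energy named at B3LYP-D3(BJ)/def2-SVP are ours, on the data set's geometries.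

How high are the three barriers? The computed values stand in rising order of the barrier in electronic energy at ωB97X-D3/def2-TZVP in the gas phase (above the reactant as the data set optimised it): channel 2, 69.2 kcal/mol; channel 1, 89.8 kcal/mol; channel 3, 99.1 kcal/mol. What separates the two sides of each channel? The reaction energies stand in rising order of the reaction energy in electronic energy at ωB97X-D3/def2-TZVP in the gas phase (between the two sides as the data set optimised them): channel 2, 51.8 kcal/mol; channel 3, 67.6 kcal/mol; channel 1, 77.9 kcal/mol.

What can be said of the outcome? No winner is named among these channels: the data set holds further channels from this reactant that are not told here. What can be given is a difference between two of the barriers told: the barrier in electronic energy at ωB97X-D3/def2-TZVP in the gas phase (above the reactant as the data set optimised it) of channel 2 lies 20.6 kcal/mol below that of channel 1.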